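The forecaster reasoned from the step `COC(=O)[N-:2]/[N+:4](C)=[N:3]/C.O=[N+]([O-])[CH:7]=[CH2:5]>>COC(=O)[N:2]1[N:4](C)[N:3](C)[C@@H:7]([N+](=O)[O-])[CH2:5]1` that N2 should be the nucleophilic end of the dipole. As drawn, N2 bears the negative charge and the ester group, N4 is the positive central nitrogen with a methyl group, and N3 is the other end of the dipole, also with a methyl group. On the alkene, C7 bears the nitro group and C5 is the methylene end. Two new bonds form, N2-C5 and N3-C7, and these close a five-membered ring through N2, N4, N3, C7 and C5. N3-N4 and C7-C5 each drop to a single bond. The step drawn here, read from left to right, is a 1,3-dipolar cycloaddition of an azimine to an alkene. Partner A is `C/[N:3]=[N+:4](\C)[N-:2]C(=O)OC`, which bears N2, N3 and N4, and partner B is `[CH2:5]=[CH:7][N+](=O)[O-]`, which bears C5 and C7.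

The forecaster reasoned that the nitro group should pull electron density off the alkene. It reasoned that C5 should then be the electrophilic carbon. The forecaster argued that the nitro group could stabilise negative charge developing at C7. The forecaster concluded that attack of N2 on C5 should be the dominant interaction. The forecaster expected N2-C5 to be well advanced at the transition state, and N3-C7 should lag far behind. The forecaster judged an anionic nucleophilic nitrogen and an activated alkene to be well matched electronically. The barrier above the complex of the two partners should therefore be low. The transition state should lie early on the path. The forming bonds should still be long there, and the ring should be far from closed. N3-C7 should be the longer of the two by a clear margin.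

In the calculation, the path runs in one stage. The optimised transition state is endo with respect to the nitro group. Its bond to the methylene end shows an N2-C5 distance of 1.93 Å at the transition state, against an N2-C5 distance of 1.47 Å at the product end of the path. The blind forecast of 2.05 Å for N2-C5 at the transition state turned out 0.12 Å too long, which counts as a hit. The bond to the nitro-bearing carbon shows an N3-C7 distance of 2.45 Å, against an N3-C7 distance of 1.42 Å at the product end of the path. The blind forecast of 2.55 Å for N3-C7 at the transition state turned out 0.10 Å too long, which counts as a hit.

Lengths alone leave open how far each bond has come, and a second measure is needed: the charges are IAO charges and the bond orders are of Wiberg's kind, in the IAO basis, at B3LYP-D3(BJ)/def2-SVP. The new bonds carry a bond order of 0.48 for N2-C5 at the transition state and a bond order of 0.22 for N3-C7. N2-C5 stands at 47% of its change in bond order, and N3-C7 stands at 19% of its change in bond order. The two forming bonds have made 33% of their change in bond order on average. The blind forecast that the transition state would be early holds: this is an early transition state. Along the path N2-C5 changes before N3-C7, with a synchronicity of 0.58 at the transition state. Among the bonds already present in the partners, the same structure shows a bond order of 1.42 for C7-C5 at the transition state, a bond order of 1.46 for N3-N4 and a bond order of 1.17 for N4-N2. Charges at the two ends of N2-C5 come next. The calculation places N2 with a charge of -0.34 e at the reactant end of the path, and then N2 with a charge of -0.24 e at the transition state. At the carbon end it places C5 with a charge of -0.22 e at the reactant end of the path, and then C5 with a charge of -0.20 e at the transition state.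

The energetic side of the step remains. Here unless something else is named, barriers are counted from the complex of the two partners and given in electronic energy with zero-point energy, in the gas phase, at ωB97M-V/def2-TZVP//B3LYP-D3(BJ)/def2-SVP. The separate partners offer the HOMO of partner A at -6.2 eV at B3LYP-D3(BJ)/def2-SVP and the LUMO of partner B at -2.7 eV at B3LYP-D3(BJ)/def2-SVP. Of the two pairings of frontier orbitals, the gap from the HOMO of partner B to the LUMO of partner A at B3LYP-D3(BJ)/def2-SVP, 6.9 eV, is larger than the gap from the HOMO of partner A to the LUMO of partner B at B3LYP-D3(BJ)/def2-SVP, 3.5 eV. The cost of reshaping the two molecules comes next: the electronic distortion energy of partner A at B3LYP-D3(BJ)/def2-SVP in the gas phase, 11.0 kcal/mol, is larger than that of partner B, 8.9 kcal/mol. Contact between the reshaped partners brings an electronic interaction energy of -27.2 kcal/mol between the two distorted partners at the transition state at B3LYP-D3(BJ)/def2-SVP in the gas phase. The step as a whole comes with a -31.4 kcal/mol reaction energy at ωB97M-V/def2-TZVP//B3LYP-D3(BJ)/def2-SVP in the gas phase, in electronic energy with zero-point energy, between the minima at the two ends of the path. The climb to the transition state comes out as an 11.6 kcal/mol barrier at ωB97M-V/def2-TZVP//B3LYP-D3(BJ)/def2-SVP in the gas phase, in electronic energy with zero-point energy, above the complex of the two partners. The blind forecast of 10.0 kcal/mol for the barrier in electronic energy with zero-point energy above the complex of the two partners at ωB97M-V/def2-TZVP//B3LYP-D3(BJ)/def2-SVP in the gas phase turned out 1.6 kcal/mol too low, which counts as a hit.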